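What the forecaster could see was the pair of drawn structures, the bonds that change, and the question asked; what it could not see was any energy, length or bond order from the calculation. The case is the reaction `FC(F)(F)[C:5]([CH:4]=[CH2:2])=[CH2:3].C/[CH:7]=[CH:9]/[N+](=O)[O-]>>C[C@H:7]1[CH2:3][C:5](C(F)(F)F)=[CH:4][CH2:2][C@@H:9]1[N+](=O)[O-]`. For naming, partner A is `[CH2:2]=[CH:4][C:5](=[CH2:3])C(F)(F)F`, which bears C2, C3, C4 and C5, and partner B is `C/[CH:7]=[CH:9]/[N+](=O)[O-]`, which bears C7 and C9. As drawn, partner A has a trifluoromethyl group on C5, which is joined to the methylene end C3 and to C4, and C4 is joined to the other methylene end C2. Partner B has a methyl group on C7 and a nitro group on C9. In the step, C2-C9 forms and C3-C7 forms, so a six-membered carbon ring closes. Within that ring C4-C5 rises to a double bond. C2-C4 drops to a single bond, and the same holds for C5-C3 and C9-C7. The reacting atoms form a ring of six atoms at the transition state, and the path treated is the endo one.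

From these structures alone, the forecaster reasoned that the nitro group draws electron density out of the double bond of the nitroalkene. It reasoned that the carbon remote from the nitro group would therefore be the electrophilic end, so that the bond to this carbon should be the shorter of the two new bonds. The bond to the nitro-bearing carbon was expected to be the longer one. The forecaster argued that the methyl group works against this difference, and that the trifluoromethyl group should weaken the diene as a donor. The difference between the two lengths was for that reason expected to be moderate. On the barrier, the forecaster thought that the electronic matching of the two molecules would be weaker than for an unsubstituted pair, so the barrier should lie in the upper part of the usual range for cycloadditions of this kind. On the position of the transition state, the forecaster reasoned that the new bonds would still be long and that the diene would keep much of its conjugation, so the transition state should lie on the early side.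

The geometry comes first. The optimised saddle point has C2-C9 measuring 2.39 Å at the transition state. On this distance, the forecast of 2.42 Å for C2-C9 came out 0.03 Å too long, which counts as a hit. The other new bond is found as C3-C7 measuring 2.16 Å. The forecast of 2.20 Å for C3-C7 came out 0.04 Å too long, which counts as a hit. For reference, the closed ring shows C2-C9 measuring 1.53 Å at the product end of the path and C3-C7 measuring 1.53 Å.

The next question is how far the bonding has come at the saddle point, and this needs a convention: charges are IAO charges and bond orders are Wiberg bond orders in the IAO basis, at B3LYP-D3(BJ)/def2-SVP. In these terms C2-C9 stands at 27% of its change in bond order at the transition state, and C3-C7 stands at 39% of its change in bond order. Across the pair, on average the two forming bonds stand at 33% of their change in bond order. The bonds of the original double-bond framework can be followed in the same way: the calculation finds a C2-C4 bond order of 1.57, a C5-C3 bond order of 1.47 and a C9-C7 bond order of 1.46. The remaining bond of the ring shows a C4-C5 bond order of 1.31. As to where the saddle point lies along the path, the blind forecast that the transition state would be early holds: this is an early transition state. The flow of charge between the two molecules is also available: partner A has given up 0.08 e of charge at the transition state.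

There remains the height of the barrier. A convention is needed here as well: unless something else is named, an energy here is an electronic energy at PBE0-D3(BJ)/def2-TZVP on geometries from B3LYP-D3(BJ)/def2-SVP in the gas phase, and a barrier is counted from the separated molecules. At the level of the geometry optimisation a decomposition is at hand: the 18.4 kcal/mol of electronic energy to distort partner A, the 10.7 kcal/mol of electronic energy to distort partner B and the electronic interaction energy of -19.2 kcal/mol between them add up to the barrier of 9.9 kcal/mol in electronic energy above the separated molecules at B3LYP-D3(BJ)/def2-SVP in the gas phase. The overall change from reactants to product is a -54.3 kcal/mol reaction energy in electronic energy between the separate, relaxed molecules of the two sides at PBE0-D3(BJ)/def2-TZVP//B3LYP-D3(BJ)/def2-SVP in the gas phase. For the climb itself the computed result is a barrier in electronic energy above the separated molecules at PBE0-D3(BJ)/def2-TZVP//B3LYP-D3(BJ)/def2-SVP in the gas phase that comes to 12.1 kcal/mol. Against that value, the blind forecast of 18.0 kcal/mol for the barrier in electronic energy above the separated molecules at PBE0-D3(BJ)/def2-TZVP//B3LYP-D3(BJ)/def2-SVP in the gas phase came out 5.9 kcal/mol too high.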